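`[N-:5]=[N+:9]=[O:2].C[C:1](C)=[CH:8]C1CCCC1>>C[C:1]1(C)[N:5]=[N:9][O:2][C@@H:8]1C1CCCC1`

`[N-:5]=[N+:9]=[O:2].COC[CH:8]=[C:1](C)C>>COC[C@@H:8]1[O:2][N:9]=[N:5][C:1]1(C)C`

The two reactions drawn here belong to one class: read from left to right, each is a 1,3-dipolar cycloaddition of nitrous oxide to an alkene.

The single change between the two structures lies on C8 of the alkene: the cyclopentyl member carries a saturated ring of five carbon atoms there, bonded to C8 through one ring carbon, and the methoxymethyl member carries a methylene group whose oxygen bears a methyl group. Everything else in the drawings is shared. Nitrous oxide is the same chain in both reactions, with N5 at the terminal position, N9 in the centre and O2 at the other end. Each alkene has a carbon-carbon double bond between C1 and C8; C1 bears two methyl groups, and C8 bears one hydrogen besides the varied group. Two bonds form in each reaction: O2-C8 closes one end of the new ring and N5-C1 closes the other. No atom leaves either molecule. C8-C1 drops to a single bond, and O2-N9 drops to a single bond. The varied group stands directly on C8, an atom that gains a bond, and next to C1, the other alkene carbon that gains one. Each product is a five-membered ring of C1, N5, N9, O2 and C8, with a nitrogen-nitrogen double bond between N5 and N9, two methyl groups on C1, and the varied group on C8, a stereocentre drawn in one configuration.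

The energies at both levels rest on the geometries optimised at B3LYP-D3(BJ)/def2-SVP; for either member a barrier is the height above the separated molecules; which barrier is the lower is said only for gaps over 1.0 kcal/mol; every barrier below is an electronic energy in the gas phase.

At B3LYP-D3(BJ)/def2-SVP the barrier is 22.6 kcal/mol for the cyclopentyl member and 23.5 kcal/mol for the methoxymethyl member: the two lie 0.9 kcal/mol apart, too close to call.

The cyclopentyl member comes to a barrier of 28.2 kcal/mol at ωB97M-V/def2-TZVP, the methoxymethyl member to one of 29.3 kcal/mol: the cyclopentyl member has the lower barrier, by 1.1 kcal/mol.

The change from B3LYP-D3(BJ)/def2-SVP to ωB97M-V/def2-TZVP moves the cyclopentyl member's barrier by +5.6 kcal/mol and the methoxymethyl member's by +5.8 kcal/mol; the methoxymethyl member's barrier less the cyclopentyl member's makes a gap of +0.9 kcal/mol before the change and of +1.1 kcal/mol after, a move of 0.2 kcal/mol.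

With 214 pairs of 201 reactions of this class counted, by size, the median move is 5.4 kcal/mol for a barrier and 0.4 kcal/mol for a gap, and eight gaps of ten move by 0.9 kcal/mol or less; 120 of the pairs have a gap that is called at B3LYP-D3(BJ)/def2-SVP: at ωB97M-V/def2-TZVP the order is kept in 100 of these, turned round in none and too close to call in 20; this pair is among those counted.

Where a further pair of the class comes in, take the gap at B3LYP-D3(BJ)/def2-SVP as the estimate of the gap at ωB97M-V/def2-TZVP, usually to within 0.9 kcal/mol; a single barrier is another matter: its median move, 5.4 kcal/mol, is at least twice the gap's, 0.4 kcal/mol; these numbers leave aside how near either level comes to the truth.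

For this pair the gap's move is 0.2 kcal/mol: within the 0.9 kcal/mol that covers eight cases of ten; too close to call at B3LYP-D3(BJ)/def2-SVP, the pair's order is called at ωB97M-V/def2-TZVP: the cyclopentyl member has the lower barrier.

How often such an estimate holds was counted on some computed cases of the class; for further cases it may hold less often.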